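`N#C[C:6]1=[CH:4]CC[CH:7]=[CH:5]1.O=[N+]([O-])[CH:3]=[CH2:9]`

Both reactions start from the same diene, `N#C[C:6]1=[CH:4]CC[CH:7]=[CH:5]1`, which carries the cyano group on C6 and has C4 and C7 as its two ends. Both partners have a methylene end, C9, joined by a double bond to C3. Two bonds form, C4-C9 and C7-C3. C6-C5 rises to a double bond, and C4-C6, C5-C7 and C9-C3 each drop to a single bond. At the transition state the reacting atoms form a ring of six atoms, exo in both members, and the formyl member is s-cis. The one change is the group on C3: a nitro group in `[CH2:9]=[CH:3][N+](=O)[O-]` and a formyl group in `[CH2:9]=[CH:3]C=O`. This group stands directly on an atom that gains a bond, and its neighbour C9 is the atom that gains the other new bond.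

What does the exchange do to the barrier? Unless something else is named, an energy here is an electronic energy at ωB97M-V/def2-TZVP on geometries from B3LYP-D3(BJ)/def2-SVP in the gas phase, and a barrier is counted from the separated molecules. In the calculation, going from the formyl member to the nitro member lowers the barrier in electronic energy above the separated molecules at ωB97M-V/def2-TZVP//B3LYP-D3(BJ)/def2-SVP in the gas phase by 1.2 kcal/mol, from 18.0 kcal/mol to 16.8 kcal/mol.

What differs at the transition states? The charges are IAO charges and the bond orders are of Wiberg's kind, in the IAO basis, at B3LYP-D3(BJ)/def2-SVP. The bond to ask about next is C7-C3, the new bond that ends on the atom carrying the group. C7-C3 at the transition state of the nitro member, 2.51 Å, is shorter than that bond at the transition state of the formyl member, 2.63 Å. How do the remaining reacting positions compare? The two members are about the same in the C4-C9 distance, the charge on C4, the charge on C7 and the charge on C9, all at the transition state. Which of the two new bonds has come further in each member? At the transition state of the nitro member, C4-C9 is further along than C7-C3, and the optimised structure has C4-C9 at 2.10 Å and C7-C3 at 2.51 Å at the transition state of the nitro member. At the transition state of the formyl member, C7-C3 is less advanced than C4-C9, and the optimised structure has C4-C9 at 2.07 Å and C7-C3 at 2.63 Å at the transition state of the formyl member. Where on the path do these structures stand? The transition state is early in both members. At the atom bearing the group, the charge on C3 at the transition state of the formyl member, -0.19 e, is more negative than that at the transition state of the nitro member, -0.12 e.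

Where does the step end? The calculation finds that the reaction energy in electronic energy between the separate, relaxed molecules of the two sides at ωB97M-V/def2-TZVP//B3LYP-D3(BJ)/def2-SVP in the gas phase for the formyl member, -38.1 kcal/mol, is higher than that for the nitro member, -43.1 kcal/mol.

Does the C7-C3 distance at the transition state go along with the barrier here?

In this pair the lower barrier in electronic energy above the separated molecules at ωB97M-V/def2-TZVP//B3LYP-D3(BJ)/def2-SVP in the gas phase goes with the shorter C7-C3 distance at the transition state.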